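Bonds to make and break in `N#CC[C:5]1=[C:3](Cl)[CH2:4][N:8]=[N:6][CH2:1]1>>N#CC[C:5]([C:3](Cl)=[CH2:4])=[CH2:1].[N:8]#[N:6]`: none forms between atoms that start apart, C4-N8 breaks and C1-N6 breaks. As drawn, from left to right, this step is a retro-Diels-Alder loss of dinitrogen from a 3,6-dihydropyridazine to a diene.

The left side is a single molecule, a six-membered ring with two adjacent nitrogens joined by a double bond and, opposite them, a carbon-carbon double bond. The right side is two molecules, an open-chain diene and dinitrogen. By label, the ring runs N8, N6, C1, C5, C3, C4 and back to N8. C4 and C1 are methylene carbons, each with two hydrogens and one nitrogen neighbour, and each becomes a methylene end of the diene. C4-C3 rises to a double bond, and C5-C1 rises to a double bond. C3-C5, the double bond of the ring, drops to a single bond, and it is now the link between the diene's two halves. N6-N8 rises to a triple bond, and neither nitrogen keeps a carbon partner. The two inner carbons carry different groups: C3 has a chlorine atom and C5 has a cyanomethyl group. The diene is therefore unsymmetrical, with a different group on each of its inner carbons.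

The comparison is of electronic energies in the gas phase; one set of geometries, optimised at B3LYP-D3(BJ)/def2-SVP, serves both levels; by reaction energy is meant the difference between the separate, relaxed molecules of the two sides. From M06-2X/def2-TZVP to ωB97M-V/def2-TZVP this step's reaction energy goes from -37.3 kcal/mol to -36.1 kcal/mol; the shift is +1.2 kcal/mol. Over 345 counted steps of this class, the shift has a median of +1.1 kcal/mol, eight of ten from +0.6 kcal/mol to +1.8 kcal/mol; among those counted, this step lies inside that span. With a further step of this class in hand, the reaction energy at ωB97M-V/def2-TZVP is estimated as the one at M06-2X/def2-TZVP plus 1.1 kcal/mol, allowing 0.7 kcal/mol, that span's farthest reach from its median; what the margin covers is the shift's spread among the counted steps, not the error of either level. Worked on this step, -37.3 kcal/mol plus 1.1 kcal/mol makes -36.2 kcal/mol; at ωB97M-V/def2-TZVP the calculation gives -36.1 kcal/mol; 0.1 kcal/mol apart, inside the margin.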